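On seeing the structures, the forecaster thought of a six-membered unsaturated lactone whose ring already holds its atoms in the required arrangement. The step as drawn is `C[C@H:3]1[O:9][C:6](=O)[CH2:7][CH:8]=[C:5]1c1cccc([N+](=O)[O-])c1>>C/[CH:3]=[C:5](/c1cccc([N+](=O)[O-])c1)[CH:8]=[CH2:7].O=[C:6]=[O:9]`. As drawn, from left to right, this step is a retro-hetero-Diels-Alder loss of carbon dioxide from a 3,6-dihydro-2-pyranone to a diene. The ring runs from C3 through O9, C6, C7, C8 and C5 back to C3. C3 bears a methyl group, C6 bears the carbonyl oxygen, and C5 bears an aryl ring with a nitro group in the meta position. C5 and C8 share the ring double bond. On the way to the products, C3-O9 and C7-C6 break. C7-C8 and C5-C3 rise to double bonds, C8-C5 drops to a single bond, and O9-C6 rises to a double bond in carbon dioxide.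

The forecaster reasoned that a cyclic elimination of this kind would pass through a well-organized transition state. It reasoned that the two new double bonds and the release of carbon dioxide would compensate for the bond breaking. The aryl group on C5 was thought to lower the barrier somewhat through delocalization across the forming diene, although the forecaster judged the meta nitro group to interact only weakly. The methyl group on C3 should ease the carbon-oxygen cleavage. Even so, the forecaster expected the electronic barrier to stay in the range of thermal pyrolysis of allylic esters and lactones. The carbon-oxygen bond should be the weaker and more polar of the two breaking bonds, and it should stretch more. The forecaster expected only moderate elongation of C7-C6. A strongly exothermic loss of carbon dioxide should place the transition state before the midpoint of the path, so the forecaster judged it early.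

For the energies, what follows is electronic energy with zero-point energy at ωB97M-V/def2-TZVP on geometries from B3LYP-D3(BJ)/def2-SVP in the gas phase wherever nothing else is named, with each barrier counted from the minimum at the reactant end of the path. The saddle point on this path has a single imaginary frequency of 568i cm-1. The calculation gives a 47.6 kcal/mol barrier in electronic energy with zero-point energy above the minimum at the reactant end of the path at ωB97M-V/def2-TZVP//B3LYP-D3(BJ)/def2-SVP in the gas phase. The blind forecast of 39.0 kcal/mol for the barrier in electronic energy with zero-point energy above the minimum at the reactant end of the path at ωB97M-V/def2-TZVP//B3LYP-D3(BJ)/def2-SVP in the gas phase came out 8.6 kcal/mol too low. The balance of the step is a reaction energy of -0.5 kcal/mol in electronic energy with zero-point energy between the minima at the two ends of the path at ωB97M-V/def2-TZVP//B3LYP-D3(BJ)/def2-SVP in the gas phase. At this level and between these minima, the loss of carbon dioxide is less exothermic than the forecaster expected.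

The geometry comes next, one breaking bond at a time. The optimised structures have C7-C6 measuring 1.52 Å at the reactant end of the path and C7-C6 measuring 1.81 Å at the transition state. The forecast of 2.15 Å for C7-C6 came out 0.34 Å too long. On the oxygen side of the ring stand C3-O9 measuring 1.44 Å at the reactant end of the path and C3-O9 measuring 2.19 Å at the transition state. The forecast of 2.05 Å for C3-O9 came out 0.14 Å too short, which counts as a hit.

Turning to the electrons, charges are IAO charges and bond orders are Wiberg bond orders in the IAO basis, at B3LYP-D3(BJ)/def2-SVP. The bond order of C7-C6 at the transition state, 0.57, is larger than that of C3-O9, 0.26. The new pi system of the diene has C7-C8 with a bond order of 1.32 at the transition state and C5-C3 with a bond order of 1.40. Between these two bonds lies C8-C5 with a bond order of 1.40. The departing fragment has O9-C6 with a bond order of 1.53. The carbon of that fragment appears as C6 with a charge of 0.52 e at the reactant end of the path and C6 with a charge of 0.54 e at the transition state. Its ring oxygen appears as O9 with a charge of -0.34 e at the reactant end of the path and O9 with a charge of -0.45 e at the transition state.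

The motion across the saddle point is shared out between the two breaking bonds: C7-C6 makes up 66% of the stretching of the two breaking bonds in the imaginary mode, while C3-O9 makes up 34% of the stretching of the two breaking bonds in the imaginary mode. Along the path C7-C6 lags behind C3-O9, and along the path the bonds change in one stage. The path has a synchronicity of 0.72 at the transition state.

How far have the breaking bonds come? C7-C6 stands at 40% of its change in bond order at the transition state, and C3-O9 stands at 72% of its change in bond order. The two breaking bonds have made 56% of their change in bond order on average. The blind forecast that the transition state would be early does not hold: this is a central transition state.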